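On the left of the board you have a carbonyl group carrying an azide group, and a ring carbon carrying that carbonyl group: `CCC[C:3]1([C:4](=O)[N:5]=[N+:9]=[N-:8])CCC1>>CCC[C:3]1([N:5]=[C:4]=O)CCC1.[N:9]#[N:8]`.

The step drawn here, read from left to right, is a Curtius rearrangement.

What sits on C3? Four carbons: the carbonyl carbon C4, the end of an unbranched propyl chain and two ring carbons. The ring in this molecule is a cyclobutane, four carbons in all. And what does C4 carry? A doubly bonded oxygen and N5. From N5 the azide chain runs on through N9 to N8, with a positive formal charge on N9 and a negative one on N8.

Now, what do you find on the right-hand side? Two molecules. One is the isocyanate `CCC[C:3]1([N:5]=[C:4]=O)CCC1`, in which C3 bears N5, N5 is doubly bonded to C4, and C4 is doubly bonded to oxygen. The other is dinitrogen, `[N:9]#[N:8]`, with N9 and N8 joined by a triple bond and no formal charges.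

Which bond is new? C3-N5 forms. Which bonds are gone? C3-C4 breaks, and N5-N9 breaks. C4-N5 rises to a double bond, and N9-N8, drawn double in the reactant, rises to a triple bond.

Only the level of the energy changes: the geometries are those of B3LYP-D3(BJ)/def2-SVP; by reaction energy is meant the difference between the separate, relaxed molecules of the two sides; the comparison is of electronic energies in the gas phase. At B3LYP/def2-SVP this step's reaction energy is -49.2 kcal/mol; at B3LYP-D3(BJ)/def2-SVP it is -45.4 kcal/mol: a shift of +3.8 kcal/mol. Over 224 counted steps of this class, the same change of level shifts the reaction energy by +3.2 kcal/mol in the median, by +2.4 kcal/mol to +3.8 kcal/mol in eight of ten; this step, one of those counted, lies at the upper end of that span. On a further step of the class, the class's rule gives its reaction energy at B3LYP-D3(BJ)/def2-SVP as the one at B3LYP/def2-SVP plus 3.2 kcal/mol, allowing 0.8 kcal/mol, that span's farthest reach from its median; that margin is on the change of level alone. This step by the rule: -49.2 kcal/mol plus 3.2 kcal/mol comes to -46.0 kcal/mol; the calculation at B3LYP-D3(BJ)/def2-SVP has -45.4 kcal/mol, a gap of 0.6 kcal/mol, inside the margin. On the same geometries the more reliable ωB97M-V/def2-TZVP gives this step a reaction energy of -54.6 kcal/mol.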